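`C[CH:3]([NH2:2])[CH2:5][O:9]O`

An amino group on C3 and a hydroperoxide group on the neighbouring C5 are what the drawing places at the reacting carbons of `C[CH:3]([NH2:2])[CH2:5][O:9]O>>C[CH:3]([O:9]O)[CH2:5][NH2:2]`. A carbon-nitrogen bond forms, a carbon-oxygen bond forms, a carbon-nitrogen bond breaks and a carbon-oxygen bond breaks: this pattern the step shares with the other members of its class, steps that start from one molecule, all from two public data sets, all recomputed alike. The sorting looks at the changing bonds and at which of them share an atom, at nothing beyond in the molecule; the members hold up to 10 non-hydrogen atoms. The reactant is a neutral open-chain molecule with a chain of three carbons. C3 bears a methyl group and one hydrogen besides N2, and it is bonded to C5. C5 is a methylene carbon with two hydrogens, and O9 links it to a further oxygen that ends in a hydrogen. N2 carries two hydrogens, and C3 is its one carbon partner. The reacting atoms are C3, C5, N2 and O9, and every bond that changes is a single bond as drawn. At C3, the C3-N2 bond breaks and the C3-O9 bond forms. At C5, the C5-O9 bond breaks and the C5-N2 bond forms, in the same step. At the saddle point the reacting atoms form a ring of four atoms. The product, an isomer of the reactant, has the new C3-O9 bond, which puts the hydroperoxide group on the carbon bearing the methyl group, and the new C5-N2 bond, which makes C5 the methylene carbon of an amino-bearing end. Both barriers are electronic energies in the gas phase, counted from the minimum at the reactant end of the path, on geometries from B3LYP-D3(BJ)/def2-SVP. From B3LYP/def2-SVP to B3LYP-D3(BJ)/def2-SVP this step's barrier goes from 81.5 kcal/mol to 81.3 kcal/mol: by -0.2 kcal/mol. Of its class 107 steps are computed alike: for them that move has a median of -0.2 kcal/mol, and eight of ten lie between -0.8 kcal/mol and +0.3 kcal/mol: this step lies inside that span. A small median move, -0.2 kcal/mol: the allowance is what to mind; what carries over to a next step computed alike is the barrier at B3LYP/def2-SVP plus the class's median, with an allowance of 0.6 kcal/mol, as an estimate of the barrier at B3LYP-D3(BJ)/def2-SVP: the sum lay that near in eight of ten or more of the steps counted. This step's own barriers, 81.5 kcal/mol at B3LYP/def2-SVP and 81.3 kcal/mol at B3LYP-D3(BJ)/def2-SVP, differ by 0.2 kcal/mol; the class's median added gives a sum of 81.3 kcal/mol, 0.0 kcal/mol away: within the allowance. This step belongs to the 107 steps counted.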